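Start with the groups in the reaction as drawn, `C[c:6]1[n:3][c:4](N)[n:9](C)[c:5]1C>>C[C:6]1(/[C:5](C)=[N:9]/C)[N:3]=[C:4]1N`: a methyl group sits on each of C5, C6 and N9, an amino group sits on C4, and N3 bears no group at all. Steps of two public data sets, computed anew, with the same pattern of forming, breaking and order-changing bonds between the same elements make up its class.

What are you looking at on the left? The reactant is an imidazole, a five-membered ring of three carbon atoms and two nitrogen atoms. Walk round it and you meet C6, N3, C4, N9 and C5, and then C6 again. C4 stands between the two ring nitrogens and also carries the amino nitrogen, so all three of its neighbours are nitrogen atoms. N9 is bonded to three carbon atoms: C4, C5 and the carbon of its methyl group. C5 and C6 are neighbours in the ring.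

Which bonds have to change? C4-C6 forms, joining two ring atoms that are linked in the reactant only through N3 and through the path past N9 and C5. N9-C4 breaks, and that opens the ring. Three further bonds change their order: C5-C6 drops to a single bond, C6-N3 drops to a single bond, and N9-C5 rises to a double bond.

And what do you hold on the right? The product has a new three-membered ring. Its corners are C4, C6 and N3. C6 now bears four single bonds, to its methyl group, N3, C4 and C5. C4 keeps the amino group and carries the double bond of the new ring. C5 stands outside that ring with its methyl group, and N9 bears its methyl group and is bonded to C5 alone among the ring atoms of the reactant.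

On geometries from B3LYP-D3(BJ)/def2-SVP throughout: electronic energies in the gas phase, with barriers from the minimum at the reactant end of the path. Between B3LYP/def2-SVP and B3LYP-D3(BJ)/def2-SVP this step's barrier moves by +0.1 kcal/mol: from 92.4 kcal/mol to 92.5 kcal/mol. Over 52 steps of the class, computed alike, that change has a median of +0.2 kcal/mol; its middle eight tenths run from -0.2 kcal/mol to +0.5 kcal/mol: this step lies inside that span. A small median move, +0.2 kcal/mol: what counts on a next step of this class computed alike is the allowance, 0.4 kcal/mol around the barrier at B3LYP/def2-SVP with the median added: it held in eight of ten or more of these steps. For this step the sum is 92.6 kcal/mol and the barrier at B3LYP-D3(BJ)/def2-SVP 92.5 kcal/mol: 0.1 kcal/mol apart, within the allowance; taken as it is, the barrier at B3LYP/def2-SVP misses that at B3LYP-D3(BJ)/def2-SVP by 0.1 kcal/mol; this step is itself among the 52 steps counted.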